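`C1[C@@H:1](C(=O)Oc2c(oc3cc(O)cc(O)c3c2=O)-c2cc(O)c(O)cc2)[N:3]([C:4](C)=[O:5])[CH2:2]C1`

We start with the rings. A pyrrolidine ring carries an ester at C1, and the ester oxygen leads to a chromone, a benzene ring fused to an oxygen-bearing ring, which holds a dihydroxyphenyl ring by a single bond: molecule A, `C1[C@@H:1](C(=O)Oc2c(oc3cc(O)cc(O)c3c2=O)-c2cc(O)c(O)cc2)[N:3]([C:4](C)=[O:5])[CH2:2]C1`. Beside it we draw molecule B, `C1[CH:13]([C:9]([N:12]2[CH2:8]CCC[C@H:10]2[C:14]([NH:6]c2noc(C(C)(C)C)c2)=O)=[O:7])[CH2:11]CS(=O)(C1)=O`, where a piperidine ring bears at C10 an amide running out to an isoxazole with a tert-butyl group, while its nitrogen N12 bears the carbonyl carbon C9, which joins a thiane dioxide ring at C13.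

In each the step is a turn around the bond from carbon to nitrogen in a tertiary amide. At the moving part the two drawings share a plan: the nitrogen sits in a saturated ring, flanked by a ring methylene and by a ring carbon bearing a carbonyl group. That makes C2 and C1 the flanking pair in molecule A, and C8 and C10 the pair in molecule B. The differences there are plain too: C4 carries a methyl group where C9 carries the ring carbon C13, and the nitrogen's ring is a pyrrolidine in one and a piperidine in the other. Only molecule B has an amide hydrogen, H6, on the side chain.

Both geometries and energies stem from a neural network potential named OrbMol v2. We take molecule A first and follow the acetyl group as it swings. The side of O5 of molecule A is held by C1 in the form it leaves and by C2 in the form it reaches. C4-N3 of molecule A goes from 1.36 Å in the form it leaves to 1.45 Å in the transition state and to 1.36 Å in the form it reaches. Gas-phase electronic energy is meant, measured from the starting minimum. The profile passes a saddle point 19.0 kcal/mol above the start for molecule A. One starting conformer of each molecule was followed. The end minus the start of molecule A is 0.3 kcal/mol, too little to call one the lower. OrbMol v2 was fitted to ωB97M-V/def2-TZVPD.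

Now we swing the acyl group of molecule B. C8 and C10 of molecule B trade places: C8 is on the side of O7 in the form it leaves, C10 in the form it reaches. C9-N12 of molecule B goes from 1.37 Å in the form it leaves to 1.45 Å at the saddle and to 1.36 Å in the form it reaches. The dihedral angle O7-C9-N12-C8 of molecule B moves from about -10° through 60° in the transition structure to about 180°, and the torsion angle O7-C9-N12-C10 of molecule B reads -68° at the saddle point, against about -170° in the form it leaves and about 5° in the form it reaches. At the transition state both groups on N12 of molecule B lean toward O7, one on each face of the carbonyl plane. The angle sum at N12 of molecule B goes from 357° in the form it leaves to about 335° in the transition structure and to 360° in the form it reaches. C14-C10 of molecule B turns as well on the way, and a turn about C9-C13 of molecule B comes with the motion. The dihedral angle N12-C9-C13-C11 of molecule B reads 52° in the transition structure, against about -165° in the form it leaves and about 60° in the form it reaches. C9-C13 of molecule B moves from 1.52 Å through 1.51 Å at the saddle to 1.52 Å. H6···O7 of molecule B goes from 3.6 Å in the form it leaves to 4.2 Å in the transition structure and to 1.9 Å in the form it reaches. We find a barrier of 13.9 kcal/mol for molecule B and a barrier of 11.9 kcal/mol for the way back of molecule B. The end of molecule B lies 2.0 kcal/mol above the start. A single way over the top was found for each molecule, and more may exist.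

We set the two climbs side by side on the board. From molecule B to molecule A the barrier goes up by 5.1 kcal/mol. Ester and chromone stand in one column, amide, isoxazole and sulfone in the other. The molecules differ in more than the groups next to the axis.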